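The one bond that has to be made in `[OH+]=[C:1]([CH:9]=[CH2:6])[C:2](c1ccoc1)=[CH2:5]>>O[C:1]1=[C:2](c2ccoc2)[CH2:5][CH2:6][CH+:9]1` is C5-C6, between the two methylene ends, and no bond has to be broken outright. C6-C9 drops to a single bond, C2-C5 drops to a single bond, the bond from C1 to its oxygen drops to a single bond, and C1-C2 rises to a double bond. The positive charge, drawn on the oxygen at C1 on the left, stands on C9 on the right, and the oxygen on C1 bears one hydrogen on both sides. The atoms C1, C2, C5, C6 and C9 make up the five-membered ring of the product, and the furan ring on C2 is drawn alike on both sides. The step drawn here, read from left to right, is a Nazarov cyclisation.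

The saddle point and the minima on both sides of it were optimised at B3LYP-D3(BJ)/def2-SVP, and ωB97M-V/def2-TZVP and ωB97X-D/6-311+G(d,p) enter as single points on those geometries. How high is the barrier to closing C5-C6 at each of these three levels? How far apart do the three numbers lie, and in which direction? What becomes of the reaction energy? What follows is electronic energy at B3LYP-D3(BJ)/def2-SVP in the gas phase wherever nothing else is named, with each barrier counted from the reactant at its lowest located minimum. Closing C5-C6 takes a 14.6 kcal/mol barrier in electronic energy above the reactant at its lowest located minimum at B3LYP-D3(BJ)/def2-SVP in the gas phase. With the first single point, the calculation arrives at a 16.2 kcal/mol barrier in electronic energy above the reactant at its lowest located minimum at ωB97M-V/def2-TZVP//B3LYP-D3(BJ)/def2-SVP in the gas phase. The second single point brings a 16.3 kcal/mol barrier in electronic energy above the reactant at its lowest located minimum at ωB97X-D/6-311+G(d,p)//B3LYP-D3(BJ)/def2-SVP in the gas phase.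

Now the balance between the two sides of the step. For the minima as optimised, the step carries a reaction energy of -23.1 kcal/mol in electronic energy between the separate, relaxed molecules of the two sides at B3LYP-D3(BJ)/def2-SVP in the gas phase. The first single point on them returns a reaction energy of -23.2 kcal/mol in electronic energy between the separate, relaxed molecules of the two sides at ωB97M-V/def2-TZVP//B3LYP-D3(BJ)/def2-SVP in the gas phase. The second has a reaction energy of -24.8 kcal/mol in electronic energy between the separate, relaxed molecules of the two sides at ωB97X-D/6-311+G(d,p)//B3LYP-D3(BJ)/def2-SVP in the gas phase.

What remains is the size of the shift in the barrier itself. Set against B3LYP-D3(BJ)/def2-SVP, ωB97M-V/def2-TZVP//B3LYP-D3(BJ)/def2-SVP raises the barrier, counted from the reactant at its lowest located minimum, by 1.6 kcal/mol, both in electronic energy in the gas phase. For the other single point, set against B3LYP-D3(BJ)/def2-SVP, ωB97X-D/6-311+G(d,p)//B3LYP-D3(BJ)/def2-SVP raises the barrier, counted from the reactant at its lowest located minimum, by 1.7 kcal/mol, both in electronic energy in the gas phase.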